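Read the drawings first. The methyl member starts from `C[C:8]1=[CH:1]C[CH:6]=[CH:2]1` and the chloro member from `Cl[C:8]1=[CH:1]C[CH:6]=[CH:2]1`, and both meet `N#C/[CH:4]=[CH:9]/Cl`. The varied group sits on C8, a ring carbon that takes part in neither new bond. C8 is joined to C1, and C1 bonds to C4, the carbon with the cyano group. C6, at the other end of the diene, bonds to C9, the carbon with the chlorine. Two bonds form, C1-C4 and C6-C9, and the reacting atoms form a ring of six at an endo transition state.

What should a group one atom away from a forming bond do? The forecaster reasoned that methyl would feed electron density into the diene and lift its highest filled orbital. It reasoned that this should tighten the match with the empty orbital of the partner and lower the barrier. The forecaster thought the effect would be muted since it pictured C9 as the more electrophilic end. The forecaster argued that chlorine would donate weakly through its lone pairs but pull harder by induction. It concluded that the methyl member would reach its transition state more easily and guessed how wide the gap would be.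

What follows is electronic energy at ωB97M-V/def2-TZVP on geometries from B3LYP-D3(BJ)/def2-SVP in the gas phase wherever nothing else is named, with each barrier counted from the separated molecules. The blind forecast that the methyl member would have the lower barrier holds: the barrier in electronic energy above the separated molecules at ωB97M-V/def2-TZVP//B3LYP-D3(BJ)/def2-SVP in the gas phase for the methyl member, 14.4 kcal/mol, is lower than that for the chloro member, 17.0 kcal/mol. On the size of the gap, the blind forecast of 1.5 kcal/mol for the gap by which the methyl member would lie below the other, both barriers taken in electronic energy above the separated molecules at ωB97M-V/def2-TZVP//B3LYP-D3(BJ)/def2-SVP in the gas phase, came out 1.1 kcal/mol too small, which counts as a hit. Read from one member to the other, the barrier in electronic energy above the separated molecules at ωB97M-V/def2-TZVP//B3LYP-D3(BJ)/def2-SVP in the gas phase of the chloro member lies 2.6 kcal/mol above that of the methyl member.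

What do the two transition states look like? C8 is joined to C1. The bond to ask about next is C1-C4. C1-C4 at the transition state of the chloro member, 2.33 Å, is shorter than that bond at the transition state of the methyl member, 2.37 Å. And what of C6-C9, at the other terminus? Within the methyl member, C1-C4 at the transition state of the methyl member, 2.37 Å, is longer than C6-C9, 2.12 Å, and in the other, C1-C4 at the transition state of the chloro member, 2.33 Å, is longer than C6-C9, 2.15 Å.

How far has each bond come? Bond orders are Wiberg bond orders in the IAO basis, at B3LYP-D3(BJ)/def2-SVP. The two members are about the same in the C6-C9 distance, the mean share of their change in bond order that the two forming bonds have made and the synchronicity, all at the transition state. As for the place of the saddle point on the path, the transition state is early in both members.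

Where does the step end? The reaction energy in electronic energy between the separate, relaxed molecules of the two sides at ωB97M-V/def2-TZVP//B3LYP-D3(BJ)/def2-SVP in the gas phase for the methyl member, -35.1 kcal/mol, is lower than that for the chloro member, -32.6 kcal/mol.

How far does the difference hang on the method? The barrier in electronic energy above the separated molecules at B3LYP-D3(BJ)/def2-SVP in the gas phase for the chloro member, 11.0 kcal/mol, is higher than that for the methyl member, 8.5 kcal/mol.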